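Which bonds have to be made and broken in `CC(C)(c1cccc(C(F)(F)F)c1)[CH:1]=[O+:9][BH3-:6]>>CC(C)(c1cccc(C(F)(F)F)c1)[CH2:1][O:9][BH2:6]`?

The step drawn here, read from left to right, is a hydride shift from boron to carbon in the Lewis adduct of a borane and a carbonyl compound. The one bond to be made is H6-C1, and the one bond to be broken is B6-H6. C1-O9 drops to a single bond in the same step. B6-O9 is drawn as a single bond on both sides.

What is the reactant? It is one molecule, neutral overall, with a formal positive charge on O9 and a formal negative charge on B6, and the two charges cancel. B6 bears three hydrogens, H6 among them, and its fourth bond goes to O9. O9 has two partners: B6 by a single bond and C1 by a double bond.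

What sits at the carbon end? C1 bears one hydrogen of its own. Its remaining bond goes to a quaternary carbon that carries two methyl groups and a benzene ring. That ring holds a trifluoromethyl group meta to the quaternary carbon. These groups are drawn alike on both sides.

Between which atoms does H6 pass? H6 is bonded to B6 on the left and to C1 on the right. B6 and C1 are both bonded to O9, so the two atoms that exchange H6 are linked through O9.

What is new in the product? C1 now bears two hydrogens, the former H6 being one of them, along with the quaternary carbon and O9. B6 now has three bonds: two to hydrogen and one to O9. The formal charges are gone.

Electronic energies in the gas phase, barriers from the reactant at its lowest located minimum; both levels on geometries from B3LYP-D3(BJ)/def2-SVP. The barrier of this step: 15.0 kcal/mol at B3LYP-D3(BJ)/def2-SVP; 14.4 kcal/mol at B3LYP-D3(BJ)/def2-TZVP; the move, -0.6 kcal/mol. That move has a median of -0.7 kcal/mol in its class (30 steps computed alike) and runs from -1.2 kcal/mol to -0.4 kcal/mol in eight of ten: this step lies inside that span. Add the class's median to a barrier at B3LYP-D3(BJ)/def2-SVP: in eight of ten or more of these steps the sum lay within 0.5 kcal/mol of the barrier at B3LYP-D3(BJ)/def2-TZVP; on a next step of the class allow for as much. Tried on this step: 14.3 kcal/mol expected, 14.4 kcal/mol found at B3LYP-D3(BJ)/def2-TZVP: off by 0.1 kcal/mol, inside the allowance.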